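In `[CH:8](=[O:2])[CH2:4][NH:11][NH2:7]` the methylene carbon C4 carries two groups: the aldehyde carbon C8, which bears O2 and H8, and N11 of a hydrazine unit, whose second nitrogen N7 is terminal. N11 bears one hydrogen and N7 bears two. Two channels are drawn from this one reactant, and both touch N11-N7 and C8-O2, in opposite senses. Channel 1 is `[CH:8](=[O:2])[CH2:4][NH:11][NH2:7]>>[O+:2]#[C-:8].[NH:11]=[CH2:4].[NH3:7]`. Here N7-H8 forms, C8-H8, N11-N7 and C4-C8 break, and C4-N11 rises to a double bond. The product side holds three molecules: `[C-:8]#[O+:2]`, `C=N` and `N`. C8 and O2, doubly bonded in the reactant, are triply bonded in the product as drawn. At the saddle point five of the six named atoms form a ring, and a changing bond lies outside it. Channel 2 is `C([CH:8]=[O:2])[NH:11][NH2:7]>>[H]/[N:7]=[N:11]/C[CH2:8][OH:2]`. Here C8-H11 and O2-H7 form, N11-H11 and N7-H7 break, N11-N7 rises to a double bond and C8-O2 drops to a single bond. The skeleton stays in one molecule, `[H]/[N:7]=[N:11]/C[CH2:8][OH:2]`, which has a nitrogen-nitrogen double bond and a hydroxyl group on C8. At the saddle point the reacting atoms form a ring of six atoms.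

From these structures the forecaster reasoned that channel 1 would ask a great deal of its transition state. It reasoned that the step would have to expel carbon monoxide from the aldehyde carbon and cleave a nitrogen-nitrogen single bond with no driving group pulling on it. The forecaster concluded that such a triple fragmentation would sit high in energy. For channel 2 the forecaster reasoned that both hydrogen shifts would land on electronegative or electrophilic acceptors. It argued that the hydrazine unit should be a good donor and that the carbonyl carbon should be a willing hydride acceptor. The forecaster expected that the shift of H11 from N11 to C8 would push the barrier of channel 2 up. The forecaster expected that channel 2 would have the lower barrier, and the forecaster judged that this shift would keep the gap from being enormous.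

Unless something else is named, an energy here is an electronic energy at B3LYP-D3/TZVP in the gas phase, and a barrier is counted from the reactant as the data set optimised it on its own. The energies are the RGD1 data set's own, at B3LYP-D3/TZVP; the set assigned each saddle point to its reaction with a trained classifier and reports no path followed from any of them at a DFT level; bond orders and charges are ours, at B3LYP-D3(BJ)/def2-SVP on the data set's geometries. The blind forecast that channel 2 would have the lower barrier holds: the barrier in electronic energy at B3LYP-D3/TZVP in the gas phase (above the reactant as the data set optimised it on its own) on channel 1, 62.5 kcal/mol, is higher than that on channel 2, 55.9 kcal/mol. The blind forecast of 12.0 kcal/mol for the gap by which channel 2 would lie below the other, both barriers taken in electronic energy at B3LYP-D3/TZVP in the gas phase (above the reactant as the data set optimised it on its own), came out 5.4 kcal/mol too large.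

For the saddle points, the bond orders are of Wiberg's kind, in the IAO basis and the charges are IAO charges, at B3LYP-D3(BJ)/def2-SVP on the data set's geometries. On the two bonds at H8, N7-H8 has made 41% of its change in bond order at the transition state of channel 1, and C8-H8 has made 39% of its change in bond order. In the skeleton of the same channel, N11-N7 has made 46% of its change in bond order, and C4-C8 has made 28% of its change in bond order. Turning to the bonds at H11, N11-H11 has made 66% of its change in bond order at the transition state of channel 2, and C8-H11 has made 59% of its change in bond order. The two bonds at H7 complete the ring: N7-H7 has made 15% of its change in bond order, and O2-H7 has made 13% of its change in bond order.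

Channel 2 has the lower barrier of the two channels told here, and the barrier in electronic energy at B3LYP-D3/TZVP in the gas phase (above the reactant as the data set optimised it on its own) of channel 2 lies 6.6 kcal/mol below that of channel 1.

Within the ring of channel 2, at the transition state of channel 2, N11-H11 is further along than N7-H7, and at the transition state of channel 2, O2-H7 is less advanced than C8-H11. N7-H7 and O2-H7 are about equally far along at the transition state of channel 2. Across the pair, the transition state is early in both channels. The two nitrogen atoms carry -0.57 e on N7 at the transition state of channel 1 and -0.41 e on N11. The same atoms carry -0.30 e on N7 at the transition state of channel 2 and -0.11 e on N11. The product sides remain to be set beside each other: the reaction energy in electronic energy at B3LYP-D3/TZVP in the gas phase (between the molecules of the two sides, each as the data set optimised it on its own) on channel 2, 9.2 kcal/mol, is higher than that on channel 1, -6.3 kcal/mol.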